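On seeing the structures, the forecaster thought of a dipole adding across a triple bond to close a ring. The drawn reaction is `COC(=O)[C:4]#[N+:7][N-:9]C.CO[C:6]#[CH:3]>>COC(=O)[c:4]1[n:7][n:9](C)[cH:3][c:6]1OC`. To fix the names, partner A is `C[N-:9][N+:7]#[C:4]C(=O)OC`, which bears C4, N7 and N9, and partner B is `[CH:3]#[C:6]OC`, which bears C3 and C6. In partner A a methyl ester hangs on C4, N7 stands between C4 and N9, and N9 bears a methyl group and the formal negative charge. In partner B a methoxy group sits on C6, while C3 carries only a hydrogen. Going by the drawn structures, C4-C6 forms and N9-C3 forms, and a five-membered ring appears in the product `COC(=O)c1nn(C)cc1OC`.

The forecaster reasoned that the ester group pulls electron density out of the dipole and makes the ester-bearing carbon its electrophilic end. The methyl-bearing nitrogen was expected to stay the nucleophilic end. On the alkyne, the forecaster argued that the methoxy group pushes density toward the terminal carbon, so that the oxygen-bearing carbon should be the poorer of the two in electrons. In the forecaster's view the pairing asked about would join an electrophilic carbon to an electron-poor carbon and a nucleophilic nitrogen to a nucleophilic carbon. The forecaster judged this pairing to be short of the best electronic match, so the barrier was expected to lie somewhat above what the better orientation would give. The forecaster also thought that the dipole is reactive by nature and that the alkyne is activated by its oxygen, so the climb should stay within the usual range for such additions.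

On geometry, the forecaster inferred that neither new bond would profit from a strong match, so the two forming distances should be long and close to each other. The carbon-carbon contact was expected to be slightly the shorter one, since the forecaster pictured the ester-bearing carbon as the most polarized site and its overlap as the most rewarding. With both contacts long, the forecaster concluded that the saddle point would look like the reactants.

The geometry comes first in the calculation. The optimised saddle point, identified by a single imaginary frequency of 345i cm-1, has C4-C6 measuring 2.25 Å at the transition state. On this carbon-carbon contact, the forecast of 2.25 Å for C4-C6 came out exactly right, which counts as a hit. The other contact appears as N9-C3 measuring 2.55 Å. The forecast of 2.35 Å for N9-C3 came out 0.20 Å too short. For reference, the finished ring shows C4-C6 measuring 1.43 Å at the product end of the path and N9-C3 measuring 1.37 Å. As to the motion across the saddle point, of the stretching of the two forming bonds in the imaginary mode, C4-C6 makes up 75%.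

The next question is how far the bonding has come. A convention is needed here: by bond order is meant the Wiberg bond order in the IAO basis, by charge the IAO charge, at B3LYP-D3(BJ)/def2-SVP. The computed saddle point has C4-C6 with a bond order of 0.23 at the transition state and N9-C3 with a bond order of 0.17. Within the two partners it has C4-N7 with a bond order of 2.02 and C6-C3 with a bond order of 2.53. In terms of progress, on average the two forming bonds stand at 16% of their change in bond order. Regarding the place of the saddle point on the path, the blind forecast that the transition state would be early holds: this is an early transition state. About the course of the path as a whole, along the path the bonds change in one stage.

What remains is the energy. The convention is this: unless something else is named, an energy here is an electronic energy at ωB97M-V/def2-TZVP on geometries from B3LYP-D3(BJ)/def2-SVP in the gas phase, and a barrier is counted from the separated molecules. At the level of the geometries, a split of the climb into its parts is available: the 9.7 kcal/mol of electronic energy to distort partner A, the 6.3 kcal/mol of electronic energy to distort partner B and the electronic interaction energy of -10.1 kcal/mol between them add up to the barrier of 5.9 kcal/mol in electronic energy above the separated molecules at B3LYP-D3(BJ)/def2-SVP in the gas phase. The frontier orbitals of the separate partners are set side by side as well: the gap from the HOMO of partner A to the LUMO of partner B at B3LYP-D3(BJ)/def2-SVP, 7.9 eV, is larger than the gap from the HOMO of partner B to the LUMO of partner A at B3LYP-D3(BJ)/def2-SVP, 5.4 eV. Across the whole reaction the calculation finds a reaction energy in electronic energy between the separate, relaxed molecules of the two sides at ωB97M-V/def2-TZVP//B3LYP-D3(BJ)/def2-SVP in the gas phase that comes to -117.5 kcal/mol. The saddle point itself stands as a 9.5 kcal/mol barrier in electronic energy above the separated molecules at ωB97M-V/def2-TZVP//B3LYP-D3(BJ)/def2-SVP in the gas phase. For this height, the blind forecast of 14.0 kcal/mol for the barrier in electronic energy above the separated molecules at ωB97M-V/def2-TZVP//B3LYP-D3(BJ)/def2-SVP in the gas phase came out 4.5 kcal/mol too high.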